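Which bonds change in `C[Si](C)(C)O[C@@:8]1(C)[CH:4]=[CH:6][C:9]1=O>>C[Si](C)(C)O/[C:8](C)=[CH:4]\[CH:6]=[C:9]=O`? C9-C8 breaks. C4-C8 rises to a double bond. C9-C6 rises to a double bond as well. C6-C4 drops to a single bond. I read the reactant next. It is a four-membered ring. C8 carries a methyl group and a trimethylsilyloxy group, and C9 carries the ketone oxygen. In the product the chain C8, C4, C6, C9 is open, and C9 has double bonds to C6 and to its oxygen.

The step drawn here, read from left to right, is an electrocyclic ring opening of a cyclobutenone to a vinylketene.

I take the geometries as they stand. The saddle point and the minima on both sides were optimised at B3LYP-D3(BJ)/def2-SVP. Every other level is a single point on those geometries. Two questions are open. How high is the saddle point? And how far does that number differ from level to level?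

I need a convention now: barriers are counted from the reactant at its lowest located minimum; unless something else is named they are given in electronic energy, in the gas phase, at B3LYP-D3(BJ)/def2-SVP. On the optimised structures the calculation gives a barrier above the reactant at its lowest located minimum, in electronic energy at B3LYP-D3(BJ)/def2-SVP in the gas phase that comes to 32.9 kcal/mol.

Now I swap the level and keep the structures. One single point returns a barrier above the reactant at its lowest located minimum, in electronic energy at B3LYP/def2-SVP//B3LYP-D3(BJ)/def2-SVP in the gas phase that comes to 33.5 kcal/mol. With a new basis set comes a barrier above the reactant at its lowest located minimum, in electronic energy at B3LYP-D3(BJ)/def2-TZVP//B3LYP-D3(BJ)/def2-SVP in the gas phase that comes to 31.7 kcal/mol. A new functional on the first basis set delivers a barrier above the reactant at its lowest located minimum, in electronic energy at PBE0-D3(BJ)/def2-SVP//B3LYP-D3(BJ)/def2-SVP in the gas phase that comes to 35.4 kcal/mol. The last level has a new functional and a new basis set, and with it I get a barrier above the reactant at its lowest located minimum, in electronic energy at ωB97M-V/def2-TZVP//B3LYP-D3(BJ)/def2-SVP in the gas phase that comes to 37.0 kcal/mol.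

Now the other end of the path. Where does the open chain lie? I begin with a reaction energy between the reactant and the product, each at its lowest located minimum, in electronic energy at B3LYP-D3(BJ)/def2-SVP in the gas phase that comes to -10.9 kcal/mol. The next two single points give a reaction energy between the reactant and the product, each at its lowest located minimum, in electronic energy at B3LYP/def2-SVP//B3LYP-D3(BJ)/def2-SVP in the gas phase that comes to -10.8 kcal/mol and a reaction energy between the reactant and the product, each at its lowest located minimum, in electronic energy at B3LYP-D3(BJ)/def2-TZVP//B3LYP-D3(BJ)/def2-SVP in the gas phase that comes to -12.3 kcal/mol. The remaining two give a reaction energy between the reactant and the product, each at its lowest located minimum, in electronic energy at PBE0-D3(BJ)/def2-SVP//B3LYP-D3(BJ)/def2-SVP in the gas phase that comes to -6.9 kcal/mol and a reaction energy between the reactant and the product, each at its lowest located minimum, in electronic energy at ωB97M-V/def2-TZVP//B3LYP-D3(BJ)/def2-SVP in the gas phase that comes to -7.0 kcal/mol.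

Back to the saddle point. I hold each barrier against the one from the geometry's own level, in the same order. I start with the first single point. From B3LYP-D3(BJ)/def2-SVP to B3LYP/def2-SVP//B3LYP-D3(BJ)/def2-SVP the barrier, counted from the reactant at its lowest located minimum, moves by 0.6 kcal/mol, which counts as about the same; both barriers are in electronic energy in the gas phase. Then the new basis set. From B3LYP-D3(BJ)/def2-SVP to B3LYP-D3(BJ)/def2-TZVP//B3LYP-D3(BJ)/def2-SVP the barrier, counted from the reactant at its lowest located minimum, falls by 1.2 kcal/mol; both barriers are in electronic energy in the gas phase. Then the new functional. From B3LYP-D3(BJ)/def2-SVP to PBE0-D3(BJ)/def2-SVP//B3LYP-D3(BJ)/def2-SVP the barrier, counted from the reactant at its lowest located minimum, rises by 2.5 kcal/mol; both barriers are in electronic energy in the gas phase. One level remains. From B3LYP-D3(BJ)/def2-SVP to ωB97M-V/def2-TZVP//B3LYP-D3(BJ)/def2-SVP the barrier, counted from the reactant at its lowest located minimum, rises by 4.1 kcal/mol; both barriers are in electronic energy in the gas phase.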